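`C[N+:3](=[CH2:2])[CH2-:6].CC/[CH:5]=[CH:7]/C`

I start with what stays put. Both reactions use the same dipole, `C[N+:3](=[CH2:2])[CH2-:6]`, with a methyl group on N3, the positive charge on N3 and the negative charge on C6 as drawn. Both alkenes carry a methyl group on C7. Here is the ethyl reaction as drawn: `C[N+:3](=[CH2:2])[CH2-:6].CC/[CH:5]=[CH:7]/C>>CC[C@H:5]1[CH2:6][N:3](C)[CH2:2][C@@H:7]1C`. C2-C7 forms and C6-C5 forms, and a ring of five atoms closes around N3. C2-N3 drops to a single bond, and C7-C5 drops to a single bond.

Now the one change. The ethyl alkene is `CC/[CH:5]=[CH:7]/C`, and the methoxy alkene is `CO/[CH:5]=[CH:7]/C`. The group that differs stands on C5, an atom that takes on a new bond. I have three questions. What does the swap do to the barrier? What happens at the new bond on C5? What happens at the other new bond, one atom away from the group?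

I need energies now. Here the level is ωB97M-V/def2-TZVP//B3LYP-D3(BJ)/def2-SVP in the gas phase, energies are told in electronic energy and a barrier is measured from the separated molecules, save where something else is named. Each member's transition state is the endo one; the exo paths are not compared here. Endo and exo go by the alkene's methyl group here, and not by the group that is varied. In the calculation, going from the methoxy member to the ethyl member lowers the barrier in electronic energy above the separated molecules at ωB97M-V/def2-TZVP//B3LYP-D3(BJ)/def2-SVP in the gas phase by 1.9 kcal/mol, from 4.0 kcal/mol to 2.1 kcal/mol.

On to the two transition states, and I fix my terms. By bond order is meant the Wiberg bond order in the IAO basis, by charge the IAO charge, at B3LYP-D3(BJ)/def2-SVP. The transition state is early in both members.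

I begin at the carbon with the group, and its bond is C6-C5. The methoxy member shows C6-C5 at 2.54 Å at the transition state of the methoxy member. The ethyl member shows C6-C5 at 2.51 Å at the transition state of the ethyl member.

Then I move to the other end of the alkene. C2-C7 at the transition state of the methoxy member, 2.36 Å, is shorter than that bond at the transition state of the ethyl member, 2.46 Å.

Within each member, which new bond has come further? At the transition state of the methoxy member, C2-C7 and C6-C5 are about equally far along. Likewise, C2-C7 and C6-C5 are about equally far along at the transition state of the ethyl member.

Now the charges, starting on the atom with the group. The charge on C5 at the transition state of the ethyl member, -0.17 e, is more negative than that at the transition state of the methoxy member, 0.02 e. Its partner comes next. The charge on C6 at the transition state of the ethyl member, -0.31 e, is more positive than that at the transition state of the methoxy member, -0.35 e.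

I cross to the other pair of atoms. The charge on C7 at the transition state of the ethyl member, -0.15 e, is more positive than that at the transition state of the methoxy member, -0.18 e. Then its partner: the charge on C2 at the transition state of the methoxy member, -0.27 e, is more positive than that at the transition state of the ethyl member, -0.30 e.

Where does each step end? The reaction energy in electronic energy between the separate, relaxed molecules of the two sides at ωB97M-V/def2-TZVP//B3LYP-D3(BJ)/def2-SVP in the gas phase for the ethyl member, -73.1 kcal/mol, is lower than that for the methoxy member, -70.5 kcal/mol.

Does the barrier go along with the C2-C7 distance at the transition state?

In this pair the lower barrier in electronic energy above the separated molecules at ωB97M-V/def2-TZVP//B3LYP-D3(BJ)/def2-SVP in the gas phase goes with the longer C2-C7 distance at the transition state.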